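Take this step, `C[C:3]#[N+:4][N-:9]/[C:5](C)=[N:8]/c1cccc(C#N)c1>>C[c:3]1[n:4][n:9][c:5](C)[n:8]1-c1cccc(C#N)c1`, and begin with the bonds. C3-N8 has to be made, and no bond is drawn as breaking. What surrounds that new bond? In the reactant, C3 carries a methyl group and a triple bond to N4, which bears a formal plus charge. N9, bonded to N4, bears a formal minus charge. N9 is joined by a single bond to C5, and C5 carries another methyl group and a double bond to N8. N8 holds the benzene ring with its cyano group. The product is drawn with a new ring of five atoms and carries no formal charges. C3-N8 closes that ring.

What do you want to know about this step? How high is the barrier? From where do you count it? What becomes of the number when you change the level of theory? And where does the step end?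

The step drawn here, read from left to right, is a ring closure of an N-imidoyl nitrile imine to a 4H-1,2,4-triazole.

Now you need a convention. What follows is electronic energy at ωB97M-V/def2-TZVP on geometries from B3LYP-D3(BJ)/def2-SVP in the gas phase wherever nothing else is named, with each barrier counted from the reactant at its lowest located minimum.

How high, then? The calculation finds a barrier of 4.5 kcal/mol in electronic energy above the reactant at its lowest located minimum at ωB97M-V/def2-TZVP//B3LYP-D3(BJ)/def2-SVP in the gas phase.

Is there another place to start the count? Yes: the path has a minimum at its reactant end, and that is a starting point of its own. Counting from there, you get a barrier of 4.5 kcal/mol in electronic energy above the minimum at the reactant end of the path at ωB97M-V/def2-TZVP//B3LYP-D3(BJ)/def2-SVP in the gas phase.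

Now keep the structures and swap the level. On the geometries optimised at B3LYP-D3(BJ)/def2-SVP, the saddle point's and those of the minima on both sides, the barrier in electronic energy above the reactant at its lowest located minimum in the gas phase comes to 5.5 kcal/mol at B3LYP-D3(BJ)/def2-SVP, 6.8 kcal/mol at M06-2X/def2-TZVP, 5.4 kcal/mol at PBE0-D3(BJ)/def2-TZVP, 5.1 kcal/mol at ωB97X-D/6-311+G(d,p) and 4.5 kcal/mol at ωB97M-V/def2-TZVP.

What does each of three levels do against the one that made the geometries? In electronic energy in the gas phase, the change from B3LYP-D3(BJ)/def2-SVP to M06-2X/def2-TZVP//B3LYP-D3(BJ)/def2-SVP raises the barrier, counted from the reactant at its lowest located minimum, by 1.3 kcal/mol. Next, in electronic energy in the gas phase, the change from B3LYP-D3(BJ)/def2-SVP to PBE0-D3(BJ)/def2-TZVP//B3LYP-D3(BJ)/def2-SVP moves the barrier, counted from the reactant at its lowest located minimum, by 0.1 kcal/mol, which counts as about the same. Then, in electronic energy in the gas phase, the change from B3LYP-D3(BJ)/def2-SVP to ωB97X-D/6-311+G(d,p)//B3LYP-D3(BJ)/def2-SVP moves the barrier, counted from the reactant at its lowest located minimum, by 0.4 kcal/mol, which counts as about the same.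

Where does the step lead? The closure has a reaction energy of -48.4 kcal/mol in electronic energy between the minima at the two ends of the path at B3LYP-D3(BJ)/def2-SVP in the gas phase. The step shows a reaction energy of -55.4 kcal/mol in electronic energy between the minima at the two ends of the path at ωB97M-V/def2-TZVP//B3LYP-D3(BJ)/def2-SVP in the gas phase.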